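What has to be made and broken in `CC(C)[N:3]=[N+:9]=[N-:7].C[C:5]([N+](=O)[O-])=[CH2:8]>>CC(C)[N:3]1[N:9]=[N:7][CH2:8][C@:5]1(C)[N+](=O)[O-]`?

Two bonds have to be made, N3-C5 and N7-C8; the bonds that give way are N3-N9 and C5-C8, each of which keeps a single bond. The step drawn here, read from left to right, is a 1,3-dipolar cycloaddition of an azide to an alkene.

Start with the azide. It is isopropyl azide, a chain of three nitrogen atoms, N3, N9 and N7, with the isopropyl group on N3. N3 is bonded to the central carbon of that group and, by a double bond, to N9. N9 stands in the middle of the chain and carries a formal positive charge, and N7, at the open end, carries a formal negative charge. The second molecule is an alkene with its double bond between C5 and C8. C5 bears a methyl group and a nitro group, whose nitrogen and one of whose oxygens carry formal charges of their own. C8 is a methylene end with two hydrogens.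

Now the changes, pair by pair. N3-C5 forms, joining the nitrogen that bears the isopropyl group to the carbon that bears the methyl and nitro groups. N7-C8 forms, joining the open end of the azide to the methylene end of the alkene. N3-N9 drops to a single bond, and C5-C8 drops to a single bond. N9-N7 is drawn as a double bond on both sides of the arrow.

The product has a new ring of five members, N3, N9, N7, C8 and C5, and N9 and N7 carry no formal charge in it. C5 now bears four different neighbours: the methyl group, the nitro group, N3 and C8.

In this class two molecules meet at the saddle point; level, geometries and harmonic frequencies: B3LYP-D3(BJ)/def2-SVP, gas phase; both barriers count from the separated molecules. Vibrations keep half a quantum each even at absolute zero: the zero-point energy; its change on the way to the saddle point goes into the barrier. In electronic energy 9.3 kcal/mol, with zero-point energy 10.6 kcal/mol: this reaction's correction comes to +1.3 kcal/mol. 470 reactions of the class are counted: their median correction is +1.1 kcal/mol, and four of five run from +0.9 kcal/mol to +1.4 kcal/mol. For a further reaction of the class: its electronic barrier plus 1.1 kcal/mol, margin 0.3 kcal/mol: enough in at least four of five counted reactions. For this reaction the sum is 10.4 kcal/mol, the computed barrier 10.6 kcal/mol: a gap of 0.2 kcal/mol, inside the margin. This step's electronic barrier is better taken from ωB97M-V/def2-TZVP, which on the same geometries gives 16.4 kcal/mol.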